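Start with what is drawn, as you would before setting up the reaction. The azide `COC(=O)[N:9]=[N+:4]=[N-:8]` is a chain of three nitrogens: N9 bears the ester group, N4 in the middle has the formal positive charge, and N8 at the terminal position has the formal negative charge and bears nothing else. The alkene `CC(C)C[CH:7]=[CH2:3]` has two different ends as well. C7 carries one hydrogen and the isobutyl chain, whose branch point stands one carbon away from C7, while C3 is a plain methylene end. Neither partner is symmetrical, which leaves two ways to put them together. The paths take their names from where the substituted carbon C7 ends up.

On one path the reaction runs `COC(=O)[N:9]=[N+:4]=[N-:8].CC(C)C[CH:7]=[CH2:3]>>COC(=O)[N:9]1[N:4]=[N:8][C@H:7](CC(C)C)[CH2:3]1`: N9-C3 forms and N8-C7 forms in the same step. On the other it runs `COC(=O)[N:9]=[N+:4]=[N-:8].CC(C)C[CH:7]=[CH2:3]>>COC(=O)[N:9]1[N:4]=[N:8][CH2:3][C@H:7]1CC(C)C`: N9-C7 forms and N8-C3 forms in the same step. On both paths C3-C7 drops to a single bond, and N9-N4 drops to a single bond as well. Either way the product is a five-membered ring of three nitrogens and two carbons. In `COC(=O)[N:9]1[CH2:3][C@@H:7](CC(C)C)[N:8]=[N:4]1` the isobutyl-bearing carbon is bonded to N8 and the methylene to N9. In `COC(=O)[N:9]1[N:4]=[N:8][CH2:3][C@H:7]1CC(C)C` the isobutyl-bearing carbon sits directly on N9, next to the ester group.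

From these structures the forecaster expected the ester to make the azide the electron-poor partner. It reasoned that the filled alkene orbital would meet the empty azide orbital. The forecaster pictured the largest lobe of that empty orbital on N8. It reasoned that the isobutyl group would push density toward C3 and give the filled orbital its larger lobe there. Matching the two large lobes would pair N8 with C3 and N9 with C7. The forecaster thought that the ester on N9 would resist having the isobutyl-bearing carbon beside it. It judged that the orbital preference should outweigh this resistance. The forecaster expected that the substituted carbon at substituted nitrogen path would have the lower barrier, and it guessed a size for the gap.

Energies are given in electronic energy at ωB97M-V/def2-TZVP//B3LYP-D3(BJ)/def2-SVP in the gas phase and a barrier is counted from the separated molecules, unless something else is named. The blind forecast that the substituted carbon at substituted nitrogen path would have the lower barrier holds: the barrier in electronic energy above the separated molecules at ωB97M-V/def2-TZVP//B3LYP-D3(BJ)/def2-SVP in the gas phase on the substituted carbon at substituted nitrogen path, 19.5 kcal/mol, is lower than that on the substituted carbon at terminal nitrogen path, 20.8 kcal/mol. On the size of the gap, the blind forecast of 1.5 kcal/mol for the gap by which the substituted carbon at substituted nitrogen path would lie below the other, both barriers taken in electronic energy above the separated molecules at ωB97M-V/def2-TZVP//B3LYP-D3(BJ)/def2-SVP in the gas phase, came out 0.2 kcal/mol too large, which counts as a hit.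

With the two heights on the table, go back to the transition states themselves. The reacting atoms form a ring of five atoms at each transition state, N9, N4, N8, C3 and C7 on either path. By bond order is meant the Wiberg bond order in the IAO basis, at B3LYP-D3(BJ)/def2-SVP. What I want to see next is how far each new bond has come on its way from the separate molecules. For the pairing of C3 with N9, N9-C3 stands at 32% of its change in bond order at the transition state of the substituted carbon at terminal nitrogen path, and N8-C7 stands at 36% of its change in bond order. For the pairing of C7 with N9, N9-C7 stands at 30% of its change in bond order at the transition state of the substituted carbon at substituted nitrogen path, and N8-C3 stands at 39% of its change in bond order.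

Now hold the two barriers against each other: the barrier in electronic energy above the separated molecules at ωB97M-V/def2-TZVP//B3LYP-D3(BJ)/def2-SVP in the gas phase of the substituted carbon at terminal nitrogen path lies 1.3 kcal/mol above that of the substituted carbon at substituted nitrogen path. The substituted carbon at substituted nitrogen path is favoured over the substituted carbon at terminal nitrogen path, of the paths computed.

What then sets the two transition states apart? The mean over each pair of new bonds is the plainest place to begin. The mean share of their change in bond order that the two forming bonds have made at the transition state of the substituted carbon at substituted nitrogen path, 34%, and that at the transition state of the substituted carbon at terminal nitrogen path, 34%, are about the same. A second measure asks how evenly the two new bonds have come along within each transition state. The synchronicity at the transition state of the substituted carbon at substituted nitrogen path, 0.88, is smaller than that at the transition state of the substituted carbon at terminal nitrogen path, 0.94. As for where these saddle points stand along the reaction path, the transition state is early in both paths.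

The two ring products can be compared as well. The reaction energy in electronic energy between the separate, relaxed molecules of the two sides at ωB97M-V/def2-TZVP//B3LYP-D3(BJ)/def2-SVP in the gas phase on the substituted carbon at substituted nitrogen path, -32.4 kcal/mol, and that on the substituted carbon at terminal nitrogen path, -32.2 kcal/mol, are about the same. For a second reading of the two barriers, the barrier in electronic energy above the separated molecules at B3LYP-D3(BJ)/def2-SVP in the gas phase on the substituted carbon at substituted nitrogen path, 12.0 kcal/mol, is lower than that on the substituted carbon at terminal nitrogen path, 13.5 kcal/mol.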